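`C1CC1[C:9]([O:3][CH2:5][C:8]#[CH:7])=[CH2:6]`

A cyclopropyl ring sits on C9 in the step as drawn, `C1CC1[C:9]([O:3][CH2:5][C:8]#[CH:7])=[CH2:6]>>C1CC1[C:9](=[O:3])[CH2:6][CH:7]=[C:8]=[CH2:5]`. As drawn, from left to right, this step is a propargyl Claisen-type [3,3]-sigmatropic rearrangement to an allene. The left-hand molecule is an enol ether: C9 also carries O3 and a double bond to the methylene end C6. O3 also holds the methylene carbon C5, and C5 is joined to C8, the inner carbon of a terminal alkyne whose end is C7. The right-hand molecule is a cyclopropyl ketone: C9 is the carbonyl carbon, and the methylene C6 ties it to C7 of an allene that runs through C8 to the methylene end C5. On the product side C6-C7 is a new bond, and O3-C5 is gone. C9-O3 rises to a double bond, and C6-C9 drops to a single bond. C5-C8 rises to a double bond, while C8-C7, a triple bond on the left, is a double bond on the right. Each reaction energy is taken between the reactant and the product, each at its lowest located minimum; electronic energies in the gas phase are used throughout; both levels are run on one set of geometries, from B3LYP-D3(BJ)/def2-SVP. This step's reaction energy reads -24.0 kcal/mol at M06-2X/def2-TZVP and -26.9 kcal/mol at ωB97M-V/def2-TZVP, a shift of -2.9 kcal/mol. Over 197 counted steps of this class, the shift has a median of -3.1 kcal/mol, eight of ten from -3.8 kcal/mol to -2.7 kcal/mol; this step, one of those counted, lies inside that span. On a further step of the class, the reaction energy at ωB97M-V/def2-TZVP is estimated as the one at M06-2X/def2-TZVP less 3.1 kcal/mol, usually to within 0.7 kcal/mol, as far as that span reaches from the median; the margin is on the shift between the two levels alone, not on how accurate either level is. Worked on this step, -24.0 kcal/mol less 3.1 kcal/mol makes -27.1 kcal/mol, where ωB97M-V/def2-TZVP gives -26.9 kcal/mol; the difference, 0.2 kcal/mol, is inside the margin.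

How often such an estimate holds was counted on some computed cases of the class; for further cases it may hold less often.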